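Let's start with the two molecules on the board, `CC/[CH:6]=[CH:8]/[CH:4]=[O:1]` and `CO[C:2](C)=[CH2:9]`. In the aldehyde, C6 carries an ethyl group and is joined by a double bond to C8, C8 is joined to C4, and C4 is the carbonyl carbon with O1 on it. In the other molecule, C2 carries a methyl group and a methoxy group, and its double bond runs to C9, a methylene end. Written as a reaction, we have `CC/[CH:6]=[CH:8]/[CH:4]=[O:1].CO[C:2](C)=[CH2:9]>>CC[C@@H:6]1[CH:8]=[CH:4][O:1][C@@:2](C)(OC)[CH2:9]1`. As drawn, from left to right, this step is a hetero-Diels-Alder reaction of a heterodiene with an alkene.

Reading the two sides, we see that two bonds form: C6-C9 and O1-C2. The drawn product has a ring of six atoms: C6, C8, C4, O1, C2 and C9. C4-O1 drops to a single bond, C6-C8 drops to a single bond, C9-C2 drops to a single bond, and C8-C4 rises to a double bond. At the saddle point we are looking at, the reacting atoms form a ring of six atoms, and it is endo, with methyl as the reference group. This saddle point and the minima on both sides were optimised at B3LYP-D3(BJ)/def2-SVP, and each of the other levels is a single point on those geometries.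

How high is the barrier at each level? How far does each number stand from the one at the geometry's own level? And what reaction energy does each level give? The level is B3LYP-D3(BJ)/def2-SVP in the gas phase, the energies are given in electronic energy and a barrier is counted from the separated molecules, unless something else is named.

We begin with the level that produced the geometries. The calculation gives a 14.4 kcal/mol barrier above the separated molecules, in electronic energy at B3LYP-D3(BJ)/def2-SVP in the gas phase. For the overall step, we write down a reaction energy that comes to -30.1 kcal/mol between the separate, relaxed molecules of the two sides, in electronic energy at B3LYP-D3(BJ)/def2-SVP in the gas phase.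

The next name on our list is B3LYP/def2-SVP, with the basis set of the geometry's own level. Its single point yields a 22.8 kcal/mol barrier above the separated molecules, in electronic energy at B3LYP/def2-SVP//B3LYP-D3(BJ)/def2-SVP in the gas phase. We write beside it a reaction energy that comes to -22.1 kcal/mol between the separate, relaxed molecules of the two sides, in electronic energy at B3LYP/def2-SVP//B3LYP-D3(BJ)/def2-SVP in the gas phase. With B3LYP-D3(BJ)/def2-SVP as the reference, B3LYP/def2-SVP//B3LYP-D3(BJ)/def2-SVP gives a barrier, counted from the separated molecules, that is 8.4 kcal/mol higher, in electronic energy in the gas phase.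

Now we change the basis set and take B3LYP/6-31G(d). This single point brings a 22.8 kcal/mol barrier above the separated molecules, in electronic energy at B3LYP/6-31G(d)//B3LYP-D3(BJ)/def2-SVP in the gas phase. The overall step carries a reaction energy that comes to -21.4 kcal/mol between the separate, relaxed molecules of the two sides, in electronic energy at B3LYP/6-31G(d)//B3LYP-D3(BJ)/def2-SVP in the gas phase. With B3LYP-D3(BJ)/def2-SVP as the reference, B3LYP/6-31G(d)//B3LYP-D3(BJ)/def2-SVP gives a barrier, counted from the separated molecules, that is 8.4 kcal/mol higher, in electronic energy in the gas phase.

Then we turn to a new name, M06-2X/6-311+G(d,p), which comes with its own basis set. This single point delivers a 19.0 kcal/mol barrier above the separated molecules, in electronic energy at M06-2X/6-311+G(d,p)//B3LYP-D3(BJ)/def2-SVP in the gas phase. Beside it goes a reaction energy that comes to -32.1 kcal/mol between the separate, relaxed molecules of the two sides, in electronic energy at M06-2X/6-311+G(d,p)//B3LYP-D3(BJ)/def2-SVP in the gas phase. With B3LYP-D3(BJ)/def2-SVP as the reference, M06-2X/6-311+G(d,p)//B3LYP-D3(BJ)/def2-SVP gives a barrier, counted from the separated molecules, that is 4.6 kcal/mol higher, in electronic energy in the gas phase.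

The final name on the board is PBE0-D3(BJ)/def2-TZVP. Its single point yields a 16.6 kcal/mol barrier above the separated molecules, in electronic energy at PBE0-D3(BJ)/def2-TZVP//B3LYP-D3(BJ)/def2-SVP in the gas phase. For the overall step, we note a reaction energy that comes to -31.7 kcal/mol between the separate, relaxed molecules of the two sides, in electronic energy at PBE0-D3(BJ)/def2-TZVP//B3LYP-D3(BJ)/def2-SVP in the gas phase. With B3LYP-D3(BJ)/def2-SVP as the reference, PBE0-D3(BJ)/def2-TZVP//B3LYP-D3(BJ)/def2-SVP gives a barrier, counted from the separated molecules, that is 2.2 kcal/mol higher, in electronic energy in the gas phase.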